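A: The forecaster saw the two drawn structures, the bonds that change, and the method to be used. It saw no length, no bond order and no energy. The reactant is `N[n:5]1[cH:7][n:6][cH:1][c:2]1O`, a five-membered ring in which N5 bears the amino group and C2 the hydroxyl group.

B: And the product?

A: `N/[N:5]=[C:2](\O)[CH:1]1[N:6]=[CH:7]1`. C7 sits between N5 and N6 in the reactant. N5-C7 breaks and C7-C1 forms, so C1, N6 and C7 end up as a three-membered ring. N5 is left outside that ring, joined to C2 by a double bond as drawn.

B: What did the forecaster make of the cost?

A: The forecaster reasoned that the stabilisation of the delocalised five-membered ring would be given up entirely. It reasoned that the small unsaturated ring would be costly to build, and that the amino and hydroxyl groups would supply nothing to make up for it. The product was expected to lie well above the reactant, and the barrier was expected to be very large.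

B: And from there to the look of the saddle point?

A: The forecaster argued that a costly product should bring a late transition state. C7-C1 should then already be well shortened from its cross-ring separation. N5-C7 should be considerably stretched, since the forecaster pictured N5 pivoting outward.

B: Then geometry before energy. How long is the new bond where the energy peaks?

A: The reacting atoms form a ring of four there, and the optimised structure has a C7-C1 distance of 1.84 Å at the transition state. For that bond, the forecast of 1.80 Å for C7-C1 is 0.04 Å shorter than the calculated value and counts as a hit.

B: Where does it finish?

A: The path ends with a C7-C1 distance of 1.45 Å at the product end of the path.

B: The bond that opens?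

A: It starts from an N5-C7 distance of 1.38 Å at the reactant end of the path and the saddle point shows an N5-C7 distance of 2.04 Å at the transition state. The forecast of 2.05 Å for N5-C7 is 0.01 Å longer than the calculated value and counts as a hit.

B: Lengths alone do not tell me how much bonding is left. What do you count with?

A: A convention to begin with: the charges are IAO charges and the bond orders are of Wiberg's kind, in the IAO basis, at B3LYP-D3(BJ)/def2-SVP. The calculation finds a C7-C1 bond order of 0.44 at the transition state and an N5-C7 bond order of 0.38.

B: As progress toward the product?

A: C7-C1 has covered 41% of the way to its product bond order at the transition state, and N5-C7 has covered 69% of the way to its product bond order. Over the pair, the two forming and breaking bonds have made 55% of their change in bond order on average.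

B: Which places the saddle point where?

A: On its position along the path: the blind forecast that the transition state would be late does not hold: the saddle point is central.

B: Does any intermediate interrupt the motion?

A: The path runs in one stage.

B: Does charge move at the atoms of the opening bond?

A: N5 carries -0.03 e on N5 at the reactant end of the path and -0.25 e on N5 at the transition state. C7 carries 0.00 e on C7 at the reactant end of the path and 0.13 e on C7 at the transition state.

B: Now the energies. State how you count them.

A: Throughout, the level is ωB97M-V/def2-TZVP//B3LYP-D3(BJ)/def2-SVP in the gas phase and the energies are given in electronic energy, unless something else is named; a barrier is counted from the minimum at the reactant end of the path. Computed for the whole step is a reaction energy of 39.9 kcal/mol in electronic energy between the minima at the two ends of the path at ωB97M-V/def2-TZVP//B3LYP-D3(BJ)/def2-SVP in the gas phase.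

B: How high is the barrier, and does it depend on the functional?

A: Two other functionals come before the reference one. One yields a barrier in electronic energy above the minimum at the reactant end of the path at B3LYP-D3(BJ)/def2-SVP in the gas phase that comes to 96.1 kcal/mol. Another yields a barrier in electronic energy above the minimum at the reactant end of the path at M06-2X/def2-TZVP//B3LYP-D3(BJ)/def2-SVP in the gas phase that comes to 96.0 kcal/mol. The reference method has a barrier in electronic energy above the minimum at the reactant end of the path at ωB97M-V/def2-TZVP//B3LYP-D3(BJ)/def2-SVP in the gas phase that comes to 95.0 kcal/mol.

B: And set against that?

A: As to the height, the blind forecast of 62.0 kcal/mol for the barrier in electronic energy above the minimum at the reactant end of the path at ωB97M-V/def2-TZVP//B3LYP-D3(BJ)/def2-SVP in the gas phase lies 33.0 kcal/mol under the calculated value.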